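Write this step down with me, because today everything starts from the drawing: `C[C@]1([N+](=O)[O-])C[C@@H:3]2[N:6]=[N:1][C@@:7]1(C)[N:2]=[N:8]2>>C[C@]1([N+](=O)[O-])C[CH:3]=[N:6][N:1]=[C:7]1C.[N:8]#[N:2]`. The step drawn here, read from left to right, is a retro-Diels-Alder loss of dinitrogen from the bicyclic adduct of an azine and an alkene.

Which bonds have to be made and which broken? Two have to break, C7-N2 and N8-C3, and no new bond joins atoms that were apart. The labels let you see this directly. C3 and C7 are the two bridgeheads of the bicycle, and three bridges of two atoms each run between them. One bridge is the pair N6 and N1, joined by a double bond. The second is the pair N2 and N8, also joined by a double bond. The third is a pair of carbons: a methylene group next to C3 and, next to C7, a carbon that carries a methyl group and the nitro group. C7 carries a methyl group of its own, and C3 carries a hydrogen. Every ring of this bicycle has six atoms.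

Now, what do the two breaks do to the remaining bonds? N2 and N8 leave as dinitrogen, so N2-N8 rises to a triple bond. What stays behind is a single ring of six atoms. In that ring, C7-N1 rises to a double bond, C3-N6 rises to a double bond, and N6-N1 drops to a single bond. You can check each of these against the right-hand side of the arrow.

That leaves two open questions. Where on the path does the transition state lie? And do C7-N2 and N8-C3 change together, or one after the other? To answer them, we walk along the path from the reactant end, and you need two conventions for the walk. Barriers are counted from the minimum at the reactant end of the path; unless something else is named they are given in electronic energy, in the gas phase, at B3LYP-D3(BJ)/def2-SVP. The charges are IAO charges and the bond orders are of Wiberg's kind, in the IAO basis. At each point you read three things: the place in the stretch in which the bonds change, the energy, and the lengths and bond orders of the two breaking bonds.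

Go to the top of the climb. What is there to look at? Look at the two bonds that still tie the pair N2 and N8 to the rest of the molecule. In the calculation, at 29% of the stretch of the path in which the bonds change the electronic energy at B3LYP-D3(BJ)/def2-SVP in the gas phase is 8.8 kcal/mol above the minimum at the reactant end of the path, with C7-N2 at 1.83 Å (bond order 0.55), N8-C3 at 1.78 Å (0.59).

How high is that top, counted as a barrier? The computed climb is a barrier in electronic energy above the minimum at the reactant end of the path at B3LYP-D3(BJ)/def2-SVP in the gas phase that comes to 8.8 kcal/mol. Right beside it stands a barrier in electronic energy above the minimum at the reactant end of the path at ωB97M-V/def2-TZVP//B3LYP-D3(BJ)/def2-SVP in the gas phase that comes to 11.7 kcal/mol.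

Where does that place the transition state? Judged by how far the bond changes have come, the transition state is central. And how do the two bonds compare at that point? C7-N2 and N8-C3 are about equally far along at the transition state.

Now widen the view to the whole path. Along the path C7-N2 and N8-C3 change together. C7-N2 reaches half of its change at 34% of the stretch of the path in which the bonds change, and N8-C3 reaches half of its change at 36% of that stretch. How many stages does the path have? The path has a single stage.

Walk on past the saddle point and look at the same two bonds once more. At 98% of the stretch of the path in which the bonds change the electronic energy at B3LYP-D3(BJ)/def2-SVP in the gas phase is 21.5 kcal/mol below the minimum at the reactant end of the path, with C7-N2 at 2.42 Å (bond order 0.05), N8-C3 at 2.49 Å (0.05). At 98% of that stretch the path is not yet at its end: the energy there lies 16.7 kcal/mol above the minimum at the product end of the path. The calculation gives a reaction energy of -38.2 kcal/mol in electronic energy between the minima at the two ends of the path at B3LYP-D3(BJ)/def2-SVP in the gas phase.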